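`C/[CH:9]=[CH:8]\c1cc(F)cc(F)c1.C[C:7](=[O:5])[O:3][OH:6]`

C8 and C9 are joined by a cis double bond. C8 carries a phenyl ring with fluorines at both meta positions, and C9 carries a methyl group. In the other molecule O6 bears H6 and is bonded to O3. O3 sits on C7, which also has a double bond to O5 and a methyl group.

The reaction as drawn is `C/[CH:9]=[CH:8]\c1cc(F)cc(F)c1.C[C:7](=[O:5])[O:3][OH:6]>>C[C@@H:9]1[C@H:8](c2cc(F)cc(F)c2)[O:6]1.C[C:7]([OH:5])=[O:3]`. The step drawn here, read from left to right, is an epoxidation of an alkene by a peracid (the Prilezhaev reaction). C9-O6 and C8-O6 form, O6-O3 and O6-H6 break, and H6-O5 forms. C9-C8 drops to a single bond, C7-O5 drops to a single bond, and O3-C7 rises to a double bond. The product `C[C@H]1O[C@H]1c1cc(F)cc(F)c1` holds a three-membered ring of two carbons and one oxygen.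

The forecaster reasoned that the methyl group and the aryl ring should make the double bond more nucleophilic and bring the barrier down. It reasoned that the two fluorines should push it slightly back up. The forecaster expected a neutral oxygen transfer with no charge build-up, and it judged the barrier to sit in the usual range for that kind of step. The forecaster reasoned that swapping the weak oxygen-oxygen bond, the peracid's oxygen-hydrogen bond and the carbon-carbon pi bond for two carbon-oxygen bonds and a strong oxygen-hydrogen bond should be strongly downhill. It expected the new ring and the lost conjugation with the aryl ring to take back only part of that.

Now for the climb itself. The level is ωB97M-V/def2-TZVP//B3LYP-D3(BJ)/def2-SVP in the gas phase, the energies are given in electronic energy and a barrier is counted from the separated molecules, unless something else is named. The calculation finds a 24.5 kcal/mol barrier above the separated molecules, in electronic energy at ωB97M-V/def2-TZVP//B3LYP-D3(BJ)/def2-SVP in the gas phase. The blind forecast of 14.0 kcal/mol for the barrier in electronic energy above the separated molecules at ωB97M-V/def2-TZVP//B3LYP-D3(BJ)/def2-SVP in the gas phase lies 10.5 kcal/mol under the calculated value.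

A chemist mixing two reagents may also ask where the count starts, and the two partners can start from the complex they form at the reactant end of the path. That start gives a 29.9 kcal/mol barrier above the complex of the two partners, in electronic energy at ωB97M-V/def2-TZVP//B3LYP-D3(BJ)/def2-SVP in the gas phase. Between the two starting points, counted from the complex of the two partners the barrier in electronic energy at B3LYP-D3(BJ)/def2-SVP in the gas phase is 7.7 kcal/mol higher than counted from the separated molecules. One caution: in a basis of this size each partner borrows the other's basis functions once the two are close, which lowers the complex and the transition state by a few kcal/mol against the separated molecules (basis-set superposition).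

Next comes the choice of method, with the structures left untouched. Keeping the structures of the saddle point and of the minima on both sides as B3LYP-D3(BJ)/def2-SVP gave them, the barrier in electronic energy above the separated molecules in the gas phase is 11.7 kcal/mol at B3LYP-D3(BJ)/def2-SVP, 13.9 kcal/mol at B3LYP-D3(BJ)/def2-TZVP, 17.7 kcal/mol at PBE0-D3(BJ)/def2-TZVP, 21.3 kcal/mol at ωB97X-D/6-311+G(d,p) and 24.5 kcal/mol at ωB97M-V/def2-TZVP. Step by step, in electronic energy in the gas phase, the change from B3LYP-D3(BJ)/def2-SVP to B3LYP-D3(BJ)/def2-TZVP//B3LYP-D3(BJ)/def2-SVP raises the barrier, counted from the separated molecules, by 2.2 kcal/mol. Likewise, in electronic energy in the gas phase, the change from B3LYP-D3(BJ)/def2-SVP to PBE0-D3(BJ)/def2-TZVP//B3LYP-D3(BJ)/def2-SVP raises the barrier, counted from the separated molecules, by 6.0 kcal/mol. Finally, in electronic energy in the gas phase, the change from B3LYP-D3(BJ)/def2-SVP to ωB97X-D/6-311+G(d,p)//B3LYP-D3(BJ)/def2-SVP raises the barrier, counted from the separated molecules, by 9.6 kcal/mol.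

Solvent comes last. The barrier, counted from the separated molecules, moves by 0.9 kcal/mol on the way from the gas phase into a conductor-like polarizable continuum model of acetonitrile, at B3LYP-D3(BJ)/def2-SVP, in electronic energy: the two values count as about the same. Next, the barrier, counted from the separated molecules, moves by 0.3 kcal/mol on the way from the gas phase into the SMD (solvation model based on density) continuum model of acetonitrile, at B3LYP-D3(BJ)/def2-SVP, in electronic energy: the two values count as about the same. Also, the barrier, counted from the separated molecules, moves by 0.4 kcal/mol on the way from the gas phase into a conductor-like polarizable continuum model of toluene, at B3LYP-D3(BJ)/def2-SVP, in electronic energy: the two values count as about the same. In the same way, the barrier, counted from the separated molecules, moves by 0.9 kcal/mol on the way from the gas phase into the SMD (solvation model based on density) continuum model of toluene, at B3LYP-D3(BJ)/def2-SVP, in electronic energy: the two values count as about the same.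

That leaves where the step leads. The step ends with a reaction energy that comes to -52.8 kcal/mol between the minima at the two ends of the path, in electronic energy at ωB97M-V/def2-TZVP//B3LYP-D3(BJ)/def2-SVP in the gas phase. The same path carries a reaction energy that comes to -52.1 kcal/mol between the minima at the two ends of the path, in electronic energy at B3LYP-D3(BJ)/def2-SVP in the gas phase. The overall step has a reaction energy that comes to -52.1 kcal/mol between the separate, relaxed molecules of the two sides, in electronic energy at ωB97M-V/def2-TZVP//B3LYP-D3(BJ)/def2-SVP in the gas phase. The blind forecast of -52.0 kcal/mol for the reaction energy in electronic energy between the separate, relaxed molecules of the two sides at ωB97M-V/def2-TZVP//B3LYP-D3(BJ)/def2-SVP in the gas phase lies 0.1 kcal/mol over the calculated value and counts as a hit.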